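Notes to self on the addition of `COC(=O)[CH:9]=[N+:5]=[N-:6]` to `[CH:3]#[C:7]C(C)=O`. Start with the groups. In the diazo compound C9 bears a hydrogen and the methyl ester group, and is joined to N5, which is joined to the end nitrogen N6. In the alkyne C7 bears the acetyl group and C3 bears only a hydrogen. C9-C7 forms and N6-C3 forms in the same step, so a ring closes; the reacting atoms make a ring of five atoms at the saddle point. In the product `COC(=O)[C@H]1N=NC=C1C(C)=O` ester and acetyl group sit on neighbouring ring carbons.

What would one expect from the structures alone? The forecaster reasoned that the main interaction runs from the filled orbital of the diazo compound into the empty orbital of the alkyne. It reasoned that the ester group should make the barrier higher and that the acetyl group should make it lower. The forecaster judged this orientation to be the less good one of two, since C9 would join the acetyl-bearing carbon and not the terminal one. For the reaction energy the forecaster expected a large release from trading pi bonds for two sigma bonds, and it expected the non-aromatic ring to temper that release.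

Convention for the energies: what follows is electronic energy at ωB97M-V/def2-TZVP on geometries from B3LYP-D3(BJ)/def2-SVP in the gas phase wherever nothing else is named, with each barrier counted from the separated molecules. The saddle point then has a barrier in electronic energy above the separated molecules at ωB97M-V/def2-TZVP//B3LYP-D3(BJ)/def2-SVP in the gas phase that comes to 15.9 kcal/mol. The blind forecast of 20.0 kcal/mol for the barrier in electronic energy above the separated molecules at ωB97M-V/def2-TZVP//B3LYP-D3(BJ)/def2-SVP in the gas phase came out 4.1 kcal/mol too high. The product side comes with a -51.5 kcal/mol reaction energy in electronic energy between the separate, relaxed molecules of the two sides at ωB97M-V/def2-TZVP//B3LYP-D3(BJ)/def2-SVP in the gas phase. On that quantity, the blind forecast of -41.0 kcal/mol for the reaction energy in electronic energy between the separate, relaxed molecules of the two sides at ωB97M-V/def2-TZVP//B3LYP-D3(BJ)/def2-SVP in the gas phase came out 10.5 kcal/mol too high.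

Now the kinds of energy, same saddle point throughout. For the zero-point step, going from electronic energy to electronic energy with zero-point energy at B3LYP-D3(BJ)/def2-SVP in the gas phase moves the barrier, counted from the separated molecules, by 0.9 kcal/mol, which counts as about the same. For the thermal step, going from electronic energy to enthalpy at B3LYP-D3(BJ)/def2-SVP in the gas phase moves the barrier, counted from the separated molecules, by 0.5 kcal/mol, which counts as about the same. The free energy of activation is the free energy of the transition state minus that of the chosen starting point, with the thermal and entropic terms of both counted in. Here going from electronic energy to free energy (harmonic, 1 atm) at B3LYP-D3(BJ)/def2-SVP in the gas phase raises the barrier, counted from the separated molecules, by 13.2 kcal/mol. With the other treatment of low modes, going from electronic energy to free energy (low modes after Grimme, 1 atm) at B3LYP-D3(BJ)/def2-SVP in the gas phase raises the barrier, counted from the separated molecules, by 14.2 kcal/mol. Changing the standard state, I get a barrier in free energy (harmonic, 1 M) above the separated molecules at ωB97M-V/def2-TZVP//B3LYP-D3(BJ)/def2-SVP in the gas phase that comes to 27.2 kcal/mol.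

Last, the starting point of the count. The two partners form a complex on their way in, and from there the same saddle point has a barrier in electronic energy above the complex of the two partners at ωB97M-V/def2-TZVP//B3LYP-D3(BJ)/def2-SVP in the gas phase that comes to 22.4 kcal/mol. The free-energy counterpart is a barrier in free energy (harmonic, 1 M) above the complex of the two partners at ωB97M-V/def2-TZVP//B3LYP-D3(BJ)/def2-SVP in the gas phase that comes to 24.1 kcal/mol.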